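Look first at what sits on the reacting atoms. The reactant `C[CH:4]1[O:8][N:6]1C(=O)O` holds a ring of three atoms as drawn: C4, N6 and O8. C4 carries a methyl group and one hydrogen. N6 carries a carboxylic acid group. O8 has nothing but its two ring neighbours. The product `C/[CH:4]=[N+:6](/C(=O)O)[O-:8]` has no ring: O8 stays on N6 and bears a formal negative charge, N6 bears a formal positive charge, and the methyl and acid groups remain on the atoms that held them.

Which bonds must change, then? C4-O8 breaks. C4-N6 rises to a double bond. That is all the drawing asks for.

What would you expect from the structures alone? A forecaster who saw no number reasoned that the opening of the small ring should help the step. It reasoned that the methyl group would support positive charge growing on C4. The forecaster argued that the acid group would draw the lone pair of N6 toward its carbonyl, so that N6 should push poorly toward C4. It thought that pulling charges apart with no surroundings to hold them should be costly, and from this it guessed its barrier. The forecaster pictured a step that releases some energy and reorganises a great deal, so it expected a transition state in the middle of the path. It expected bond breaking and electronic reshuffling to go through one transition state, with no shelf on the way.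

Now walk the path with me. Two conventions come ahead of the numbers: the level is B3LYP-D3(BJ)/def2-SVP in the gas phase and the energies are given in electronic energy, unless something else is named; a barrier is counted from the minimum at the reactant end of the path. Also, the charges are IAO charges and the bond orders are of Wiberg's kind, in the IAO basis.

Where do you look? Keep your eye on the carbon-oxygen bond of the ring and stop partway through the stretch: at 53% of the stretch of the path in which the bonds change the electronic energy at B3LYP-D3(BJ)/def2-SVP in the gas phase is 26.6 kcal/mol above the minimum at the reactant end of the path, with C4-O8 at 1.81 Å (bond order 0.74).

Next, move on toward the product end and look at the same bond again. There, at 95% of that stretch the energy is 36.5 kcal/mol, with C4-O8 at 2.03 Å (bond order 0.44).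

Where between these stops is the top? On the location of the saddle point, the blind forecast that the transition state would be central does not hold: judged by how far the bond changes have come, the transition state is late.

How many acts does the play have? The forecast that the path would run in one stage holds: along the path the bonds change in one stage.

How high is the top? The climb along this path comes out as a barrier of 37.2 kcal/mol in electronic energy above the minimum at the reactant end of the path at B3LYP-D3(BJ)/def2-SVP in the gas phase. On the same geometries, the second method gives a barrier of 41.8 kcal/mol in electronic energy above the minimum at the reactant end of the path at ωB97M-V/def2-TZVP//B3LYP-D3(BJ)/def2-SVP in the gas phase. For the height, the blind forecast of 32.0 kcal/mol for the barrier in electronic energy above the minimum at the reactant end of the path at B3LYP-D3(BJ)/def2-SVP in the gas phase came out 5.2 kcal/mol too low.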